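`C=C/[CH:3]=[N+:5](/C)[CH2-:1].C/[CH:8]=[CH:7]\OC(F)(F)F`

Swap the acetyl group on C3 for a vinyl group: what does that do to the barrier for closing this five-membered ring?

The vinyl member runs as `C=C/[CH:3]=[N+:5](/C)[CH2-:1].C/[CH:8]=[CH:7]\OC(F)(F)F>>C=C[C@H:3]1[N:5](C)[CH2:1][C@@H:7](OC(F)(F)F)[C@H:8]1C`. The acetyl member starts from the dipole `[CH2-:1]/[N+:5](C)=[CH:3]\[C:2](C)=O` in place of `C=C/[CH:3]=[N+:5](\[CH2-:1])C`, and the alkene `C/[CH:8]=[CH:7]\OC(F)(F)F` stays the same in both. Reading the drawing, N5 carries a methyl group and C1 is the methylene end of the dipole. The alkene brings a methyl group on C8 and a trifluoromethoxy group on C7. Two bonds form, C3-C8 and C1-C7, and C8-C7 and C3-N5 each drop to a single bond. The changed group sits directly on C3, an atom that takes on a new bond. C1, the other reacting end of the dipole, lies on the far side of N5 from that group.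

That leaves three plain questions for a chemist planning this reaction. How high is each barrier? Does the swap touch just the bond at C3, or does the bond at C1 respond too? What happens to the charge on the reacting carbons?

One convention for the energies: what follows is electronic energy at ωB97M-V/def2-TZVP on geometries from B3LYP-D3(BJ)/def2-SVP in the gas phase, with each barrier counted from the separated molecules, wherever nothing else is named. In the calculation, from the acetyl member to the vinyl member the barrier in electronic energy above the separated molecules at ωB97M-V/def2-TZVP//B3LYP-D3(BJ)/def2-SVP in the gas phase goes down by 5.0 kcal/mol, from 7.8 kcal/mol to 2.8 kcal/mol.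

Next, the transition states; charges are IAO charges and bond orders are Wiberg bond orders in the IAO basis, at B3LYP-D3(BJ)/def2-SVP. The transition state is early in both members. The vinyl member's transition state is exo, and the acetyl member's is exo, with its carbonyl group turned s-cis to the reacting C3-N5 double bond.

Start at the carbon that carries the swapped group. C3-C8 at the transition state of the vinyl member, 2.60 Å, is shorter than that bond at the transition state of the acetyl member, 2.64 Å. Now go across the ring to the bond at C1. C1-C7 at the transition state of the acetyl member, 2.12 Å, is shorter than that bond at the transition state of the vinyl member, 2.28 Å.

How do the two new bonds stand within each member? At the transition state of the acetyl member, C3-C8 is less advanced than C1-C7: C3-C8 at the transition state of the acetyl member, 2.64 Å, is longer than C1-C7, 2.12 Å. The vinyl member has its own pair of distances: C1-C7 at the transition state of the vinyl member, 2.28 Å, is shorter than C3-C8, 2.60 Å.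

Now the charges, again beginning at the carbon with the group. The charge on C3 at the transition state of the vinyl member, -0.12 e, is more positive than that at the transition state of the acetyl member, -0.19 e. Its partner in the new bond is C8, and there the charge on C8 at the transition state of the acetyl member, -0.14 e, is more positive than that at the transition state of the vinyl member, -0.18 e. At C7, the charge on C7 at the transition state of the acetyl member, 0.01 e, and that at the transition state of the vinyl member, 0.00 e, are about the same.

Where does each reaction end, once the ring is closed? The reaction energy in electronic energy between the separate, relaxed molecules of the two sides at ωB97M-V/def2-TZVP//B3LYP-D3(BJ)/def2-SVP in the gas phase for the vinyl member, -67.8 kcal/mol, is lower than that for the acetyl member, -57.4 kcal/mol.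

The barriers can also be read straight from the geometry calculation: the barrier in electronic energy above the separated molecules at B3LYP-D3(BJ)/def2-SVP in the gas phase for the acetyl member, 2.9 kcal/mol, is higher than that for the vinyl member, -1.0 kcal/mol.

One reacting carbon remains, the methylene end of the dipole. The charge on C1 at the transition state of the acetyl member, -0.18 e, is more positive than that at the transition state of the vinyl member, -0.26 e.

Does the charge on C1 go along with the barrier in this pair?

In this pair the lower barrier in electronic energy above the separated molecules at ωB97M-V/def2-TZVP//B3LYP-D3(BJ)/def2-SVP in the gas phase goes with the more negative charge on C1 at the transition state.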